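`FC(F)(F)O/[CH:8]=[CH:7]/[CH2:4][S:9][C:2]#[N:6]`

How high is the barrier of the step below, and how far does that number depend on the level of theory?

In the reactant, C8 carries the trifluoromethoxy group and is doubly bonded to C7. C7 is joined to the methylene carbon C4, and C4 is joined to the sulfur S9. S9 carries the cyano group, whose carbon C2 is triply bonded to the nitrogen N6. The step as drawn is `FC(F)(F)O/[CH:8]=[CH:7]/[CH2:4][S:9][C:2]#[N:6]>>FC(F)(F)O[C@@H:8]([N:6]=[C:2]=[S:9])[CH:7]=[CH2:4]`. In the product, C8 carries both the trifluoromethoxy group and N6, N6 is bonded to C2, and C2 is bonded to S9. C4 and C7 now form a terminal double bond. N6-C8 forms and S9-C4 breaks, and the reacting atoms form a ring of six atoms at the transition state. C7-C8 drops to a single bond and C2-N6 to a double bond, while C4-C7 and C2-S9 each rise to a double bond.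

As drawn, from left to right, this step is a [3,3]-sigmatropic rearrangement of an allylic cyanate or thiocyanate to an isocyanate or isothiocyanate.

From the structures one would expect the oxygen lone pair on C8 to donate into a partial positive charge developing there, which should help the bond to nitrogen form. The forecaster reasoned that the trifluoromethyl group would weaken that donation. The forecaster judged sulfur to be a good leaving end and S9-C4 to be comparatively easy to cleave. It expected a barrier a little above that of an unsubstituted allyl thiocyanate.

For the energy of the whole step, the isothiocyanate should be intrinsically the more stable form. The forecaster reasoned that a carbon bearing both oxygen and nitrogen would add to that gain, while the lost enol ether conjugation and the less substituted double bond should count against it. It expected the balance to be downhill by a modest amount.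

The setting, unless another is named: electronic energy, ωB97M-V/def2-TZVP//B3LYP-D3(BJ)/def2-SVP, the gas phase, with a barrier measured from the reactant at its lowest located minimum. In the calculation, the step has a 27.1 kcal/mol barrier at ωB97M-V/def2-TZVP//B3LYP-D3(BJ)/def2-SVP in the gas phase, in electronic energy, above the reactant at its lowest located minimum. On the height of this climb, the blind forecast of 26.0 kcal/mol for the barrier in electronic energy above the reactant at its lowest located minimum at ωB97M-V/def2-TZVP//B3LYP-D3(BJ)/def2-SVP in the gas phase came out 1.1 kcal/mol too low, which counts as a hit.

What does the level of theory do to that number? One set of structures, the saddle point and the minima on both sides as optimised at B3LYP-D3(BJ)/def2-SVP, gives a barrier in electronic energy above the reactant at its lowest located minimum in the gas phase of 18.4 kcal/mol at B3LYP-D3(BJ)/def2-SVP, 25.2 kcal/mol at M06-2X/6-311+G(d,p), 21.5 kcal/mol at PBE0-D3(BJ)/def2-SVP, 25.7 kcal/mol at ωB97X-D/def2-SVP and 27.1 kcal/mol at ωB97M-V/def2-TZVP. Three of those levels can also be set directly against the level of the geometries. For the first of them, in electronic energy in the gas phase, the change from B3LYP-D3(BJ)/def2-SVP to M06-2X/6-311+G(d,p)//B3LYP-D3(BJ)/def2-SVP raises the barrier, counted from the reactant at its lowest located minimum, by 6.8 kcal/mol. For the second, in electronic energy in the gas phase, the change from B3LYP-D3(BJ)/def2-SVP to PBE0-D3(BJ)/def2-SVP//B3LYP-D3(BJ)/def2-SVP raises the barrier, counted from the reactant at its lowest located minimum, by 3.1 kcal/mol. Last, in electronic energy in the gas phase, the change from B3LYP-D3(BJ)/def2-SVP to ωB97X-D/def2-SVP//B3LYP-D3(BJ)/def2-SVP raises the barrier, counted from the reactant at its lowest located minimum, by 7.3 kcal/mol.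

The remaining question is where the step leads. The step has a reaction energy of -2.1 kcal/mol at ωB97M-V/def2-TZVP//B3LYP-D3(BJ)/def2-SVP in the gas phase, in electronic energy, between the minima at the two ends of the path. It also has a reaction energy of -9.4 kcal/mol at B3LYP-D3(BJ)/def2-SVP in the gas phase, in electronic energy, between the minima at the two ends of the path. The calculation adds a reaction energy of -3.2 kcal/mol at ωB97M-V/def2-TZVP//B3LYP-D3(BJ)/def2-SVP in the gas phase, in electronic energy, between the reactant and the product, each at its lowest located minimum. The blind forecast of -6.0 kcal/mol for the reaction energy in electronic energy between the reactant and the product, each at its lowest located minimum at ωB97M-V/def2-TZVP//B3LYP-D3(BJ)/def2-SVP in the gas phase came out 2.8 kcal/mol too low.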